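The forecaster could see the structures, the bonds that change, the level, the medium and what was asked; it could see no number of the calculation. The step as drawn: `[NH+:8]1([C@:7](OCC(F)(F)F)(C2(CCC2)[C@H]2CCCN2)[O-:10])CCCC1.c1[c:9]([nH:11]ccc1)=[O:1]>>C1CN[C@@H](C2([C@:7]([N:8]3CCCC3)(OCC(F)(F)F)[OH:10])CCC2)C1.c1c[n:11][c:9](cc1)[OH:1]`

As drawn, the step is a proton relay via 2-pyridone that turns a zwitterionic tetrahedral adduct into the neutral form.

Reading the left side: C7 carries the trifluoroethoxy oxygen, the anionic O10 and the ammonium nitrogen N8, and N8 bears H8. The pyridone has H11 on N11 and the carbonyl oxygen O1 on C9. Reading the right side: O10 carries the former H11, N8 has lost its proton, and the ring has a hydroxyl group on C9, with the former H8 on O1 and a bare N11. So two bonds form, O10-H11 and H8-O1, and two break, N8-H8 and N11-H11.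

The forecaster pictured the pyridone as a shuttle working on both protons at once. The forecaster reasoned that in the gas phase only the contacts to the pyridone would stabilise the separated charges. It concluded that the substrate would be a high-energy minimum. The trifluoroethoxy group should temper the alkoxide somewhat, but the forecaster judged it a strong base. It expected the adjacent ammonium to be unusually acidic. Neutralising the charges should release much energy, and the forecaster inferred its barrier from that release.

For the lengths, the forecaster expected the two transfers to be strongly out of step. It judged the alkoxide to be the stronger base, and it expected H11 to move first. O1 should then pull H8 from N8. The highest point should therefore involve mainly the motion of H8 between N8 and O1. The forecaster reasoned that a downhill step would leave H8 closer to N8 than to O1, with N8-H8 clearly stretched.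

Now the calculation. The origin of both energies and geometries is a neural network potential, OrbMol v2. The zero is the starting minimum, with gas-phase electronic energy; at the reactant end the molecules lie together as one complex.

How high is the climb? It comes out as a barrier of 5.9 kcal/mol. The blind forecast of 3.0 kcal/mol for the barrier came out 2.9 kcal/mol too low. Next comes a reaction energy of 0.1 kcal/mol, from the first minimum to the last, where the products remain together as one complex. At this level and between these minima, the large release of energy that the forecaster expected does not appear. The start is one located arrangement of the partners, in one conformer, which need not be the lowest.

Take H11. N11 carries it with N11-H11 at 1.04 Å in the path's first minimum, and the saddle point has an N11-H11 distance of 1.38 Å at the transition state. Its new partner O10 shows an O10-H11 distance of 1.13 Å in the transition state, to set beside O10-H11 of length 1.00 Å at the end of the path.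

Wiberg bond orders stem from GFN2-xTB. For H11, the saddle point has an O10-H11 bond order of 0.53 in the transition state and an N11-H11 bond order of 0.33. The two carbon-oxygen bonds beside the protons show an O10-C7 bond order of 1.10 and an O1-C9 bond order of 1.38. For H8, the same structure has an N8-H8 bond order of 0.68 and an H8-O1 bond order of 0.21.

Now the distances around H8. N8 carries this proton with N8-H8 at 1.04 Å at the reactant end of the path, and the saddle point has N8-H8 at 1.11 Å at the saddle. The guess of 1.20 Å for N8-H8 came out 0.09 Å too long. On the O1 side, the pictures show H8-O1 at 1.00 Å at the product end and an H8-O1 distance of 1.47 Å in the transition structure. The guess of 1.35 Å for H8-O1 ended up 0.12 Å too short. The potential was trained to match ωB97M-V in def2-TZVPD. To agree with DFT on like steps, the energy of the saddle point was lowered by three tenths of a kcal/mol. Electronic energies include no zero-point energy, and a hydrogen moves in this step.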